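`CCC(=O)[C:2]1=[CH:5][O:6][C:4]1(C)C>>CCC(=O)[C:2]([CH:5]=[O:6])=[C:4](C)C`

`C[C:4]1(C)[O:6][CH:5]=[C:2]1F>>C[C:4](C)=[C:2](F)[CH:5]=[O:6]`

Each of the two reactions drawn here, read from left to right, is a four-electron ring opening of a 2H-oxete.

One group separates the two reactants: C2 carries a propanoyl group in the propanoyl member and a fluoro group in the fluoro member. The rest of the two drawings is identical. Each reactant is a four-membered ring of three carbons and one oxygen, with a carbon-carbon double bond in the ring and two methyl groups on its saturated carbon. Around the ring, C2 is double-bonded to C5, C5 carries one hydrogen and is bonded to O6, O6 is bonded to C4, and C4, which bears the two methyl groups, closes the ring to C2.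

In both reactions, one bond breaks, O6-C4, and no new bond forms between separate atoms. As drawn, C5-C2 drops to a single bond, while O6-C5 and C2-C4 each rise to a double bond. The varied group sits on C2, which is bonded directly to C4, one end of the breaking bond. C2 is also an end of both C5-C2 and C2-C4.

The products are open-chain aldehydes, with C5 and O6 as the aldehyde group on C2. C2 keeps its varied group, and C4 keeps its two methyl groups. The propanoyl member's product therefore holds two carbonyl groups, and the fluoro member's product holds one, with the fluoro group on the alkene carbon C2.

The energies in both media rest on the geometries optimised in the gas phase; the two barriers have one kind of zero: the reactant at its lowest located minimum; no lower barrier is named where the two lie within 1.0 kcal/mol; electronic energy and the level B3LYP-D3(BJ)/def2-SVP hold for every barrier here. In the gas phase the calculation gives 19.7 kcal/mol for the propanoyl member and 25.7 kcal/mol for the fluoro member: the propanoyl member has the lower one, by 6.0 kcal/mol. The barriers in a conductor-like polarizable continuum model of acetonitrile are 17.9 kcal/mol for the propanoyl member and 23.7 kcal/mol for the fluoro member; the propanoyl member's is the lower by 5.8 kcal/mol. From the gas phase to the conductor-like model of acetonitrile the propanoyl member's barrier moves by -1.8 kcal/mol and the fluoro member's by -2.0 kcal/mol; taken as the fluoro member's barrier less the propanoyl member's, the gap is +6.0 kcal/mol in the gas phase and +5.8 kcal/mol in the conductor-like model of acetonitrile, a move of 0.2 kcal/mol. Among 368 counted pairs that 264 reactions of the class form, by size, the median move is 1.8 kcal/mol for a barrier and 0.4 kcal/mol for a gap, and eight gaps of ten move by 0.9 kcal/mol or less; counted over the 296 pairs whose gap is called in the gas phase: the same order in the conductor-like model of acetonitrile in 287, the other order in none, too close to call in 9; this pair is among those counted. If a further pair of this class is in question, the gap in the conductor-like model of acetonitrile is usually found within 0.9 kcal/mol of the gap in the gas phase; the barriers themselves move at least twice as far: 1.8 kcal/mol in the median against 0.4 kcal/mol; none of these numbers says how accurate the continuum model is. For this pair the gap's move is 0.2 kcal/mol: within the 0.9 kcal/mol of eight in ten; the pair's order holds: the propanoyl member has the lower barrier in the gas phase and in the conductor-like model of acetonitrile.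

How often such an estimate holds was counted on some computed cases of the class; for further cases it may hold less often.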